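What happens in `[H]/N=[C:1](C)\[C:8]([OH:3])=[C:4](/O)C=C>>[H]/N=[C:1](/C)[C:4](O)(C=C)/[C-:8]=[O+:3]\[H]`, and how high is its barrier?

The bonds to be made and broken are these: C4-C1 forms and C8-C1 breaks. A carbon-carbon bond forms, a carbon-carbon bond breaks, a carbon-oxygen single bond becomes a double bond and a carbon-carbon double bond becomes a single bond: this pattern the step shares with the other members of its class, steps that start from one molecule, all from a public data set, all recomputed alike. Membership goes by the changing bonds and by which of them share an atom, not by what else the molecule bears; the largest member has 10 non-hydrogen atoms.

The reactant holds no ring. C1 is an imine carbon: it has a double bond to a nitrogen that bears one hydrogen, a methyl group, and a single bond to C8. C8 bears the hydroxyl oxygen O3 and has a double bond to C4. C4 bears a second hydroxyl group and a vinyl group. C8-O3 rises to a double bond and C8-C4 drops to a single bond. At the saddle point C1, C4 and C8 form a three-membered ring, with O3 outside it. In the product C4 bears four groups: C1, C8, its hydroxyl group and the vinyl group. C8 is bonded to C4 and O3 alone and bears a formal negative charge; O3, with its hydrogen, bears a formal positive charge.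

Geometries from B3LYP-D3(BJ)/def2-SVP; on them electronic energies in the gas phase, barriers from the minimum at the reactant end of the path. The barrier of this step: 70.4 kcal/mol at M06-2X/def2-TZVP; 68.7 kcal/mol at ωB97M-V/def2-TZVP; the move, -1.7 kcal/mol. The 73 steps of its class computed alike show -1.0 kcal/mol in the median for that change, eight of ten between -1.7 kcal/mol and 0.0 kcal/mol: this step lies at the lower edge of that span. For a next step of this class computed alike, add the class's median to its barrier at M06-2X/def2-TZVP and allow 1.0 kcal/mol either way for the barrier at ωB97M-V/def2-TZVP: of the steps counted, eight of ten or more bear that out. Left as it stands, this step's 70.4 kcal/mol at M06-2X/def2-TZVP lies 1.7 kcal/mol from its barrier at ωB97M-V/def2-TZVP; once the median is added the distance is 0.7 kcal/mol (the sum: 69.4 kcal/mol): within the allowance. This step belongs to the 73 steps counted.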